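How far along its path does the saddle point of this step lie, and does the step go with others of its kind?

Let us begin with the drawing, and with what sits on or next to the atoms that react: `C[N:1]1[C:6](=[O:10])[C:5](=[O:8])[CH:9]=[C:3]1c1ccco1>>C/[N:1]=[C:3](\c1ccco1)[CH:9]=[C:5]=[O:8].[C-:6]#[O+:10]`. On the left stands `C[N:1]1[C:6](=[O:10])[C:5](=[O:8])[CH:9]=[C:3]1c1ccco1`, a five-membered ring made of one nitrogen and four carbons. Walk round that ring. N1 carries a methyl group and is bonded to C3 and C6. C6 carries the carbonyl oxygen O10, and its neighbour C5 carries a second carbonyl oxygen, O8, so two carbonyl groups stand adjacent in the ring, joined by the C6-C5 bond. C9 carries one hydrogen and is joined to C3 by a double bond. C3 links the ring back to N1, and it also carries a furan ring, attached through the furan carbon next to the furan oxygen. So the three neighbours of C3 are N1, C9 and that furan ring.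

On the right stand two molecules, `C/[N:1]=[C:3](/[CH:9]=[C:5]=[O:8])c1ccco1` and `[C-:6]#[O+:10]`. The organic product keeps the methyl group on N1 and the furan ring on C3, and its chain runs from C3 through C9 to C5 and ends at O8. The other product is carbon monoxide, made of C6 and O10.

The step drawn here, read from left to right, is a loss of carbon monoxide from a pyrrole-2,3-dione to an imidoylketene.

Now the bonds, read from left to right. Two bonds break: N1-C6 and C6-C5. These are the two ring bonds on either side of C6, so C6 leaves with its oxygen and the ring opens. No connection appears between atoms that were apart in the reactant; every other change is one of bond order between atoms that stay joined. N1-C3 rises to a double bond, which gives the imine unit with the methyl group on its nitrogen. C9-C3 drops to a single bond. C5-C9 rises to a double bond, and C5 ends up with double bonds to both C9 and O8, the ketene unit. C6-O10, a double bond in the ring, rises to the triple bond drawn in carbon monoxide.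

At B3LYP-D3(BJ)/def2-SVP in the gas phase: electronic energies, counted from the minimum at the reactant end of the path; a bond's progress is the share made of its change in Wiberg bond order between the path's two ends. This step's barrier is 46.2 kcal/mol and its reaction energy +39.6 kcal/mol. The saddle point in numbers: N1-C6 2.09 Å (bond order 0.32) and C6-C5 2.34 Å (bond order 0.20). There the two breaking bonds have come 75% of their way on the mean; in its class, 128 steps computed alike, the median is 74% and eight of ten lie between 72% and 77%: this step lies inside that span. Cut in two at their median reaction energy, +37.8 kcal/mol, these steps part so: the less uphill half has its saddle points at a median of 73%, the other half at 75%: in this class the bonds have come less far at the saddle points of the less uphill steps; this step is of the more uphill half. Beside two other classes computed alike, from the most downhill on, each with its median reaction energy and the median of how far the bonds have come at its saddle points: a 1,3-dipolar cycloaddition of a nitrile ylide to an alkene, 168 steps: -61.8 kcal/mol, 23%; a transfer of two hydrogens from an amine borane to a carbonyl group, 148 steps: -16.1 kcal/mol, 38%; this step's class, 128 steps: +37.8 kcal/mol, 74%. In this step's class the bonds have come within 3 points of the class's median in eight of ten or more of the steps: so much to allow for on a next step of the class; less far the less uphill that next step is. With the geometries unchanged, a better level, ωB97M-V/def2-TZVP, gives this step a reaction energy of +29.8 kcal/mol. At ωB97M-V/def2-TZVP the median reaction energy for this step's class would be about +29 kcal/mol in place of +37.8 kcal/mol. At ωB97M-V/def2-TZVP the median reaction energy for the 1,3-dipolar cycloaddition of a nitrile ylide to an alkene would be about -70 kcal/mol in place of -61.8 kcal/mol.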